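`O=[N+]([O-])[C:5]#[C:7][CH2:2][O:1][CH:9]=[CH2:4]`

Making C4-C5 and breaking O1-C2 is what `O=[N+]([O-])[C:5]#[C:7][CH2:2][O:1][CH:9]=[CH2:4]>>O=[N+]([O-])[C:5]([CH2:4][CH:9]=[O:1])=[C:7]=[CH2:2]` demands: what happens at each reacting atom, and how high is the barrier of this step?

As drawn, from left to right, this step is a propargyl Claisen-type [3,3]-sigmatropic rearrangement to an allene.

The reactant is an ether, and its reacting atoms lie along an open chain of six. C4 is a terminal methylene carbon, doubly bonded to C9. C9 bears one hydrogen and is singly bonded to the oxygen O1. O1 links on to C2, a methylene carbon with two hydrogens, and C2 is singly bonded to C7. C7 bears no hydrogen and is triply bonded to C5. C5 stands at the far end of the chain and carries the nitro group, with its nitrogen formally positive and one of its oxygens formally negative. None of the bonds inside the nitro group changes. The hydrogens stay on their carbons as well.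

At the saddle point, C4, C5, C7, C2, O1 and C9 form a ring of six atoms. The new bond C4-C5 forms between the two ends of the chain, and O1-C2 breaks in the same step. Four further bonds change their order. C9-O1 rises to a double bond, and C9, with its one hydrogen, is now the carbon of an aldehyde group. C4-C9 drops to a single bond, and C4 is a methylene carbon between C9 and C5. C2-C7 rises to a double bond, and C7-C5, triple in the reactant, is a double bond in the product. The allene thus runs from the terminal methylene carbon C2 through C7, which bears only its two double bonds, to C5, which bears the nitro group and the chain to the aldehyde.

Counted from the reactant at its lowest located minimum; in this class one molecule passes through the saddle point; all at B3LYP-D3(BJ)/def2-SVP, geometries and harmonic frequencies too, as an ideal gas at 298.15 K and 1 atm. The Gibbs free energy of activation is the electronic barrier plus the changes in zero-point energy and thermal enthalpy, plus the entropy term, which is minus the temperature times the change in entropy. In electronic energy 20.7 kcal/mol, in free energy 21.3 kcal/mol: this reaction's correction comes to +0.6 kcal/mol. The entropy term alone comes to +2.1 kcal/mol: a single molecule keeps its translation and nearly all its rotation on the way to the saddle point. Over 177 counted reactions of the class: a median of -0.6 kcal/mol, -1.4 kcal/mol to +0.5 kcal/mol for four in five; here it lies over that range. Taking 0.6 kcal/mol off the electronic barrier of each of these reactions gave the one in free energy to within 1.1 kcal/mol in at least four cases in five: the margin to keep. Here: 20.1 kcal/mol with the median correction, 21.3 kcal/mol by the calculation: 1.2 kcal/mol apart, outside the margin.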